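Exam question: follow the step below along its path from the reactant end to the product end, and state where its transition state lies and how high its barrier stands.

The reaction as drawn is `F[C:8]F.COC(=O)C[C:4](C)=[CH2:5]>>COC(=O)C[C@:4]1(C)[C:8](F)(F)[CH2:5]1`. The step drawn here, read from left to right, is an addition of a singlet carbene to an alkene (cyclopropanation).

The structures settle a good deal. The carbene `F[C:8]F` consists of a single carbon, C8, and that carbon bears two fluorine atoms and no hydrogen. The alkene `[CH2:5]=[C:4](C)CC(=O)OC` has its double bond between C4 and C5. C5 is a methylene end with two hydrogens. C4 bears a methyl group and a methylene that links it to the methyl ester group, so the two alkene carbons carry different substituents. The ester group sits one carbon away from C4, and its atoms are drawn alike on both sides of the reaction.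

Two bonds form, C8-C5 and C8-C4, and both end at the carbene carbon. C5-C4 drops to a single bond. C8 thus goes from two bonded atoms to four, both fluorine atoms staying in place. C4 goes from three carbon neighbours to four, and C5 from one to two. The product `COC(=O)C[C@@:4]1(C)[CH2:5][C:8]1(F)F` holds a three-membered ring, with the two fluorine atoms on one ring carbon and the methyl group and the side chain with the ester on another. The third ring carbon keeps its two hydrogens. In the product as drawn, C4 is a stereocentre.

Now to the calculation. Here the level is B3LYP-D3(BJ)/def2-SVP in the gas phase, energies are told in electronic energy and a barrier is measured from the complex of the two partners, save where something else is named. By bond order is meant the Wiberg bond order in the IAO basis, by charge the IAO charge. The path has a single stage.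

Start with C8 and its distances to C5 and C4. 1% into the stretch of the path in which the bonds change, the electronic energy at B3LYP-D3(BJ)/def2-SVP in the gas phase stands at 0.7 kcal/mol above the complex of the two partners; C8-C5 is 2.59 Å long (bond order 0.11), C8-C4 is 2.89 Å long (0.08).

Where on this stretch does the transition state lie? The transition state lies at 38% of the stretch of the path in which the bonds change.

How high does it stand? The calculation gives a barrier of 4.0 kcal/mol in electronic energy above the complex of the two partners at B3LYP-D3(BJ)/def2-SVP in the gas phase. Beside it stands a barrier of 9.7 kcal/mol in electronic energy above the complex of the two partners at ωB97M-V/def2-TZVP//B3LYP-D3(BJ)/def2-SVP in the gas phase.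

How far have the two forming bonds come at the transition state? The two forming bonds have made 37% of their change in bond order at the transition state, on average: by that measure (under 40% early, over 60% late) it is early; where it lies on the way, in per cent of the stretch, is another measure.

Look once again at C8 and its links to C5 and C4. 97% into the stretch of the path in which the bonds change, the electronic energy at B3LYP-D3(BJ)/def2-SVP in the gas phase stands at 23.8 kcal/mol below the complex of the two partners; C8-C5 is 1.47 Å long (bond order 1.00), C8-C4 is 1.78 Å long (0.80). The point at 97% of that stretch is not the path's end: its energy stands 27.6 kcal/mol above the minimum at the product end of the path. The step has a reaction energy that comes to -51.4 kcal/mol in electronic energy between the minima at the two ends of the path at B3LYP-D3(BJ)/def2-SVP in the gas phase.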